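`[Cl:9][C:1][Cl:7].CC(C)(c1ccc(Br)cc1)[C:2]#[CH:6]>>CC(C)(c1ccc(Br)cc1)[C:2]1=[CH:6][C:1]1([Cl:9])[Cl:7]`

`[Cl:9][C:1][Cl:7].COc1cccc(C(C)(C)[C:2]#[CH:6])c1>>COc1cccc(C(C)(C)[C:2]2=[CH:6][C:1]2([Cl:9])[Cl:7])c1`

The two reactions shown share their class: either one, taken from left to right as drawn, is an addition of a singlet carbene to an alkyne (a cyclopropene forms).

The 4-bromophenyl member and the 3-methoxyphenyl member start from the same carbene on the left-hand side: carbon C1 carrying two chlorine atoms, Cl7 and Cl9, and no other substituent. Its partner in each case is a terminal alkyne. C6 is the end carbon, the one with the hydrogen, and C2 is the inner carbon. C2 is bonded to a carbon with two methyl groups, and that same carbon carries the aromatic ring. The right-hand side of each reaction is a single molecule built around a three-membered ring. The atoms of that ring are C1, C2 and C6. Two new bonds form: C1-C6 and C1-C2. As drawn, no bond is gone outright. The triple bond C6-C2 of the left-hand side is a double bond on the right-hand side, inside the ring. The one group that changes from member to member is the aromatic ring. In the 4-bromophenyl member, bromine stands on the ring carbon opposite the point of attachment. In the 3-methoxyphenyl member, a methoxy group stands one ring position away from the carbon next to the point of attachment. On both sides of each reaction this ring is off the reacting atoms, separated from C2 by the carbon with the two methyl groups.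

Which member has the lower, that is the more negative, reaction energy is said only for differences above 1.0 kcal/mol; the structures of reactants and products were optimised once, at B3LYP-D3(BJ)/def2-SVP, and both levels use them; one definition serves both members: right-hand side less left-hand side, taken between the separate, relaxed molecules of the two sides; what is compared throughout is the electronic reaction energy in the gas phase.

The 4-bromophenyl member has a reaction energy of -70.3 kcal/mol at M06-2X/def2-TZVP, the 3-methoxyphenyl member one of -71.4 kcal/mol: a difference of 1.1 kcal/mol, and the 3-methoxyphenyl member lies lower.

Taken at ωB97M-V/def2-TZVP, the reaction energy is -67.9 kcal/mol in the 4-bromophenyl member's case and -69.0 kcal/mol in the 3-methoxyphenyl member's; the two differ by 1.1 kcal/mol, with the 3-methoxyphenyl member the lower.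

The 3-methoxyphenyl member's reaction energy less the 4-bromophenyl member's equals the energy of an exchange on paper, in which the 3-methoxyphenyl member's reaction runs forwards and the 4-bromophenyl member's backwards.

On going from M06-2X/def2-TZVP to ωB97M-V/def2-TZVP the reaction energy of the 4-bromophenyl member shifts by +2.4 kcal/mol, the one of the 3-methoxyphenyl member by +2.4 kcal/mol; the difference is -1.1 kcal/mol both times: unchanged to the tenth.

The count for this class covers 249 pairs built from 147 reactions: 0.1 kcal/mol is the median size of a difference's change, 2.7 kcal/mol that of a reaction energy's shift; in eight pairs out of ten the change is 0.2 kcal/mol or less; a lower member is named at M06-2X/def2-TZVP in 81 pairs; at ωB97M-V/def2-TZVP that member stays lower in 71, gives way in none, and the call is too close in 10; this pair was itself counted for the class.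

If a pair is a new one of this class, carry the difference at M06-2X/def2-TZVP over unchanged; eight times out of ten the difference at ωB97M-V/def2-TZVP lies within 0.2 kcal/mol of that; the ranking is kept in 71 of 81 ranked pairs; single reaction energies are shifted at least twice as much, 2.7 kcal/mol against 0.1 kcal/mol in the median; what is measured is the change of level, not the error of either level.

The rule holds exactly here: the difference is the same to the tenth at both settings; the ranking is the same both times: the 3-methoxyphenyl member lies lower at M06-2X/def2-TZVP and at ωB97M-V/def2-TZVP.

How often such an estimate holds was counted on some computed cases of the class; for further cases it may hold less often.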